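Study notes on this step: `CC(C)C[S@@:4]([S:8][CH3:5])=[O:9]>>[CH2:5]=[S:8].CC(C)C[S:4][OH:9]`. S4 carries the isobutyl group, O9 and S8. S8 holds C5, a methyl carbon with H5 on it. H5-O9 forms, while H5-C5 and S8-S4 break. C5-S8 rises to a double bond and S4-O9 drops to a single bond. At the saddle point the reacting atoms H5, C5, S8, S4 and O9 form a ring of five.

The step drawn here, read from left to right, is a syn elimination of a thiosulfinate over five centres, giving a thiocarbonyl compound and a sulfenic acid.

The forecaster reasoned that S8-S4 would be long and weak, so it expected that part of the ring to cost little. The forecaster mistook the methyl C5-H5 bond, which the adjacent sulfur somewhat activates, for an unactivated one, and it judged the transfer of H5 to O9 to be the main expense. It guessed a barrier from these two costs. For the reaction energy, the forecaster judged the new carbon-sulfur pi bond to be weak. It reasoned that the new H5-O9 bond would not repay the lost C5-H5 and S8-S4 bonds, so the step should be uphill. The forecaster argued that any entropy gain would be absent from an electronic energy.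

For the heights, the level is ωB97M-V/def2-TZVP//B3LYP-D3(BJ)/def2-SVP in the gas phase, the energies are given in electronic energy and a barrier is counted from the reactant at its lowest located minimum, unless something else is named. The saddle point stands at a barrier of 29.6 kcal/mol at ωB97M-V/def2-TZVP//B3LYP-D3(BJ)/def2-SVP in the gas phase, in electronic energy, above the reactant at its lowest located minimum. On the height of this climb, the blind forecast of 32.0 kcal/mol for the barrier in electronic energy above the reactant at its lowest located minimum at ωB97M-V/def2-TZVP//B3LYP-D3(BJ)/def2-SVP in the gas phase came out 2.4 kcal/mol too high.

Now the kinds of energy. Zero-point energy comes in first, with a barrier of 26.4 kcal/mol at ωB97M-V/def2-TZVP//B3LYP-D3(BJ)/def2-SVP in the gas phase, in electronic energy with zero-point energy, above the reactant at its lowest located minimum. Enthalpy is next, at a barrier of 25.9 kcal/mol at ωB97M-V/def2-TZVP//B3LYP-D3(BJ)/def2-SVP in the gas phase, in enthalpy, above the reactant at its lowest located minimum. Free energy then gives a barrier of 27.2 kcal/mol at ωB97M-V/def2-TZVP//B3LYP-D3(BJ)/def2-SVP in the gas phase, in free energy (harmonic, 1 atm), above the reactant at its lowest located minimum. The treatment of low modes after Grimme gives each vibration an entropy between that of a harmonic oscillator and that of a free rotor, closer to the rotor the softer the vibration, while zero-point energy and enthalpy stay harmonic. With that treatment and the other standard state, the calculation arrives at a barrier of 27.0 kcal/mol at ωB97M-V/def2-TZVP//B3LYP-D3(BJ)/def2-SVP in the gas phase, in free energy (low modes after Grimme, 1 M), above the reactant at its lowest located minimum.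

Now hold the geometries and change the level. With the saddle point and the minima on both sides kept as optimised at B3LYP-D3(BJ)/def2-SVP, the barrier in electronic energy above the reactant at its lowest located minimum in the gas phase comes to 18.2 kcal/mol at B3LYP-D3(BJ)/def2-SVP, 22.9 kcal/mol at B3LYP-D3(BJ)/6-31G(d), 23.2 kcal/mol at M06-2X/6-31G(d), 18.9 kcal/mol at PBE0-D3(BJ)/def2-SVP and 29.6 kcal/mol at ωB97M-V/def2-TZVP.

Solvent comes at the end of the list. To begin with, going from the gas phase to a conductor-like polarizable continuum model of acetonitrile at B3LYP-D3(BJ)/def2-SVP, in electronic energy, raises the barrier, counted from the reactant at its lowest located minimum, by 1.6 kcal/mol. The other solvent enters next: going from the gas phase to a conductor-like polarizable continuum model of toluene at B3LYP-D3(BJ)/def2-SVP, in electronic energy, moves the barrier, counted from the reactant at its lowest located minimum, by 0.9 kcal/mol: the two values count as about the same.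

Where does the step lead? The path ends with a 21.3 kcal/mol reaction energy at ωB97M-V/def2-TZVP//B3LYP-D3(BJ)/def2-SVP in the gas phase, in electronic energy, between the minima at the two ends of the path. Separating the products gives a 26.3 kcal/mol reaction energy at ωB97M-V/def2-TZVP//B3LYP-D3(BJ)/def2-SVP in the gas phase, in electronic energy, between the separate, relaxed molecules of the two sides. The blind forecast of 14.0 kcal/mol for the reaction energy in electronic energy between the separate, relaxed molecules of the two sides at ωB97M-V/def2-TZVP//B3LYP-D3(BJ)/def2-SVP in the gas phase came out 12.3 kcal/mol too low.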